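Student: In `[H]/N=C(\C)[N@H+:2]([O-:6])[CH:3]=C>>[H]/N=C(\C)[NH:2][O:6][CH:3]=C`, which bonds have to change, and how much does the barrier of such a step depend on the kind of calculation behind it?

Tutor: C3-O6 has to form and N2-C3 has to break. A class here gathers steps in which the same bonds change; in this step a carbon-oxygen bond forms and a carbon-nitrogen bond breaks; its fellow members are steps that start from one molecule, from a public data set, recomputed here. Of a structure only the changing bonds, and which of them have an atom in common, decide on membership; 10 non-hydrogen atoms is the largest member's size. Start with the reactant, `[H]/N=C(\C)[N@H+:2]([O-:6])[CH:3]=C`, a single open-chain molecule with no ring in it and no net charge. Its centre is N2, which carries a positive formal charge and four substituents: a hydrogen, the oxygen O6, the vinyl carbon C3 and the carbon of an imine unit. That imine carbon bears a methyl group and a double bond to a nitrogen with one hydrogen on it. O6 has no partner other than N2 and carries the negative formal charge, which puts the two opposite charges on neighbouring atoms. C3 is the inner carbon of the vinyl group: it bears one hydrogen and a double bond to a terminal methylene carbon. New in the product, `[H]/N=C(\C)[NH:2][O:6][CH:3]=C`, is the link from O6 to C3: O6 now bears both N2 and C3, N2 bears its hydrogen and the imine carbon, and neither atom carries a formal charge. Electronic energies in the gas phase, barriers from the minimum at the reactant end of the path; both levels on geometries from B3LYP-D3(BJ)/def2-SVP. This step's barrier reads 29.8 kcal/mol at B3LYP/def2-SVP and 30.8 kcal/mol at B3LYP-D3(BJ)/def2-SVP, a move by +1.0 kcal/mol. Among the 145 steps of its class computed alike the median move is +0.8 kcal/mol; between +0.2 kcal/mol and +1.2 kcal/mol lie eight of ten: this step lies inside that span. What to allow for on a next step of this class computed alike: 0.6 kcal/mol around the barrier at B3LYP/def2-SVP with the class's median added, as in eight of ten or more of these steps. Taken as it is, this step's barrier at B3LYP/def2-SVP misses the one at B3LYP-D3(BJ)/def2-SVP by 1.0 kcal/mol; with the median added it reads 30.6 kcal/mol and misses by 0.2 kcal/mol: within the allowance. This step is itself among the 145 steps counted.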